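The two partners are `C[C:2](=[O:7])O` and `[H]/N=[CH:5]/[N:3](N)N`. In the first, C2 carries a methyl group, a hydroxyl group and the doubly bonded oxygen O7. In the second, C5 bears one hydrogen, is doubly bonded to an imine nitrogen and is singly bonded to N3, which in turn carries two amino groups. The product `[H]/N=[CH:5]/[O:7][C@:2](C)(O)[N:3](N)N` has O7 placed between C2 and C5. Reading the drawn structures against each other, C2-N3 forms, O7-C5 forms and N3-C5 breaks, while C2-O7 drops to a single bond. The reacting atoms C2, N3, C5 and O7 make up a ring of four atoms at the transition state.

From the structures alone a forecaster reasoned as follows. The forecaster judged N3 to be a poor donor toward the imine since two amino groups sit on it. It reasoned that C5 should therefore be open to attack and that the link from C5 to N3 should be weak. The forecaster mistakenly pictured O7 as the best nucleophile at hand (the imine nitrogen is a better one), with the hydroxyl group expected to support positive charge growing on C2. The forecaster expected O7 to reach C5 before N3 swung onto C2. The saddle point was expected to sit midway, and the forecaster thought that the nitrogen would close onto C2 mainly beyond it, giving two stages over a single barrier. The forecaster argued that a four-centre addition of this kind should be costly since the carbonyl pi bond is given up, and it reasoned that the weak leaving nitrogen and the reactive imine carbon would ease the cost somewhat.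

The path itself needs two conventions. On the energies, barriers are counted from the complex of the two partners; unless something else is named they are given in electronic energy, in the gas phase, at B3LYP-D3(BJ)/def2-SVP. On the bonds, the bond orders are of Wiberg's kind, in the IAO basis.

The place to look on the reactant side of the stretch is the four-membered arrangement, with its two new contacts and the old nitrogen-carbon link: at 26% of the stretch of the path in which the bonds change the electronic energy at B3LYP-D3(BJ)/def2-SVP in the gas phase is 40.9 kcal/mol above the complex of the two partners, with C2-N3 at 1.84 Å (bond order 0.41), O7-C5 at 2.03 Å (0.16), N3-C5 at 1.51 Å (0.89). What to look for next is the top of the profile. The transition state lies at 47% of the stretch of the path in which the bonds change. The climb to that point comes out as a barrier of 52.4 kcal/mol in electronic energy above the complex of the two partners at B3LYP-D3(BJ)/def2-SVP in the gas phase. A single-point evaluation on the same geometries returns a barrier of 49.5 kcal/mol in electronic energy above the complex of the two partners at ωB97M-V/def2-TZVP//B3LYP-D3(BJ)/def2-SVP in the gas phase. As to the height, the blind forecast of 38.0 kcal/mol for the barrier in electronic energy above the complex of the two partners at B3LYP-D3(BJ)/def2-SVP in the gas phase lies 14.4 kcal/mol under the calculated value. The blind forecast that the transition state would be central holds: judged by how far the bond changes have come, the transition state is central.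

How do the three bonds stand relative to one another? C2-N3 is half changed at 31% of the stretch of the path in which the bonds change; O7-C5 is half changed at 48% of that stretch; N3-C5 is half changed at 53% of that stretch. For the saddle point itself, at the transition state, C2-N3 is further along than N3-C5. Concerning the sequence of the two forming bonds, the blind forecast that O7-C5 would change before C2-N3 along the path has the numbers leaning against it: they put C2-N3 ahead, though not by enough on every measure for a firm call. On the shape of the path, the forecast that the path would run in two stages does not hold: the path runs in one stage.

It remains to inspect the product end, where the tetrahedral centre at C2 and the oxygen-bound C5 are in place: at 100% of the stretch of the path in which the bonds change the electronic energy at B3LYP-D3(BJ)/def2-SVP in the gas phase is 24.3 kcal/mol above the complex of the two partners, with C2-N3 at 1.44 Å (bond order 0.99), O7-C5 at 1.35 Å (1.05), N3-C5 at 2.51 Å (0.02).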